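Four bonds are at stake in the reaction `N#Cc1cccc([CH2:1][OH:6])c1.FC[CH:5]=[O:2]>>N#Cc1cccc([CH:1]=[O:6])c1.FC[CH2:5][OH:2]`. H1-C5 and H6-O2 form, while H1-C1 and O6-H6 break. H1 passes from C1 to C5, and H6 passes from O6 to O2. On the alcohol side, C1 carries O6 and stands on a benzene ring with a cyano group in the meta position. On the other side, C5 is the carbonyl carbon and carries a fluorinated methyl group. C1-O6 rises to a double bond, and C5-O2 drops to a single bond.

As drawn, from left to right, this step is an uncatalysed transfer of two hydrogens from an alcohol to a carbonyl group.

The saddle point and the minima on both sides were optimised at B3LYP-D3(BJ)/def2-SVP, and each other level in this discussion is a single point on those structures. How high is the barrier at each level? What reaction energy does each level assign to the step? And how large is the shift in the barrier between the level of the geometry and each single point?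

For the discussion of this case, the level is B3LYP-D3(BJ)/def2-SVP in the gas phase, the energies are given in electronic energy and a barrier is counted from the separated molecules, unless something else is named. The optimisation itself yields a barrier of 14.5 kcal/mol in electronic energy above the separated molecules at B3LYP-D3(BJ)/def2-SVP in the gas phase. The first single point gives a barrier of 20.1 kcal/mol in electronic energy above the separated molecules at B3LYP-D3(BJ)/def2-TZVP//B3LYP-D3(BJ)/def2-SVP in the gas phase. The second single point, on the same structures, gives a barrier of 23.8 kcal/mol in electronic energy above the separated molecules at ωB97X-D/def2-TZVP//B3LYP-D3(BJ)/def2-SVP in the gas phase.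

The two sides of the step call for the same three levels. For the relaxed minima, the calculation has a reaction energy of -7.3 kcal/mol in electronic energy between the separate, relaxed molecules of the two sides at B3LYP-D3(BJ)/def2-SVP in the gas phase. The first single point assigns the step a reaction energy of -7.2 kcal/mol in electronic energy between the separate, relaxed molecules of the two sides at B3LYP-D3(BJ)/def2-TZVP//B3LYP-D3(BJ)/def2-SVP in the gas phase. The second assigns it a reaction energy of -6.0 kcal/mol in electronic energy between the separate, relaxed molecules of the two sides at ωB97X-D/def2-TZVP//B3LYP-D3(BJ)/def2-SVP in the gas phase.

The remaining question concerns the barrier alone, taken in the same order of levels. In electronic energy in the gas phase, the change from B3LYP-D3(BJ)/def2-SVP to B3LYP-D3(BJ)/def2-TZVP//B3LYP-D3(BJ)/def2-SVP raises the barrier, counted from the separated molecules, by 5.6 kcal/mol. For the second single point, in electronic energy in the gas phase, the change from B3LYP-D3(BJ)/def2-SVP to ωB97X-D/def2-TZVP//B3LYP-D3(BJ)/def2-SVP raises the barrier, counted from the separated molecules, by 9.3 kcal/mol.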